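`C[SiH2:8][CH2:3]/[CH:4]=[CH:6]/c1ccc(F)cc1>>C[SiH2:8][C@H:6](c1ccc(F)cc1)[CH:4]=[CH2:3]`

`Cc1ccc(/[CH:6]=[CH:4]/[CH2:3][SiH2:8]C)cc1>>Cc1ccc([C@@H:6]([SiH2:8]C)[CH:4]=[CH2:3])cc1`

Taken from left to right as drawn, each of the two reactions is a 1,3-silyl shift of an allylsilane.

The single change between the two structures is the group on C6: a 4-fluorophenyl ring in the 4-fluorophenyl member, a 4-methylphenyl ring in the 4-methylphenyl member. On the left-hand side of each reaction stands an allylsilane. Its silicon atom, Si8, carries one methyl group and two hydrogens and is bonded to the methylene carbon C3; C3 is bonded to C4, and C4 is double-bonded to C6, the carbon that holds the aryl ring. On the right-hand side stands an isomer in which C6 holds Si8, the aryl ring, C4 and one hydrogen, and is drawn as a stereocentre, while C3 is a methylene end double-bonded to C4. In both reactions a new bond Si8-C6 forms and Si8-C3 breaks; C3-C4 rises to a double bond and C4-C6 drops to a single bond. The changed group stands on C6 on both sides, directly on an atom whose bonds change. The fluorine atom or methyl group that tells the members apart stands further off, on the ring carbon opposite the one bonded to C6.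

A difference of 1.0 kcal/mol or less is too close to call; above that, the lower reaction energy is the more negative or less positive one; the reaction energies compared come from the single level B3LYP-D3(BJ)/def2-SVP, for the gas phase; right-hand side less left-hand side, taken between the reactant and the product, each at its lowest located minimum: that is either member's reaction energy; the four numbers rest on the structures optimised at B3LYP-D3(BJ)/def2-SVP, on which the harmonic frequencies are computed at the same level; free energy is meant at 298.15 K, with each molecule as an ideal gas at 1 atm.

The 4-fluorophenyl member has a reaction energy of 6.2 kcal/mol in electronic energy, the 4-methylphenyl member one of 6.0 kcal/mol: too close to call, the difference being 0.2 kcal/mol.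

In free energy the 4-fluorophenyl member shows a reaction energy of 6.3 kcal/mol, the 4-methylphenyl member one of 4.9 kcal/mol: the 4-methylphenyl member is lower in reaction energy by 1.4 kcal/mol.

On paper, the 4-methylphenyl member's reaction forwards and the 4-fluorophenyl member's backwards add up to an exchange, whose energy is the 4-methylphenyl member's reaction energy less the 4-fluorophenyl member's.

As the kind of energy changes, the 4-fluorophenyl member's reaction energy shifts by +0.1 kcal/mol, the 4-methylphenyl member's by -1.1 kcal/mol: the difference goes from -0.2 kcal/mol to -1.4 kcal/mol, a change of 1.2 kcal/mol.

The count for this class covers 241 pairs built from 183 reactions: the median shift of a reaction energy is 0.4 kcal/mol in size, the median change of a difference 0.4 kcal/mol; eight in ten differences change by 0.9 kcal/mol or less; 133 pairs can be ranked in electronic energy, and in free energy the ranking is unchanged in 111, reversed in none and lost, as too close, in 22; this pair is one of the pairs counted for the class.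

Given a further pair from this class, no correction is applied: the difference in electronic energy is taken over in free energy, and eight times out of ten that misses by 0.9 kcal/mol or less; in 111 of the 133 ranked pairs the lower member stays the same; single reaction energies are shifted no more than differences in this class: 0.4 kcal/mol against 0.4 kcal/mol in the median; the 0.9 kcal/mol reflects how the differences scatter, not how accurate the harmonic treatment is.

This pair's own difference changes by 1.2 kcal/mol between the two settings, outside the rule's 0.9 kcal/mol; the call is too close in electronic energy; in free energy the lower reaction energy belongs to the 4-methylphenyl member.

How often such an estimate holds was counted on some computed cases of the class; for further cases it may hold less often.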